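Look at what you have on the board today: `CC(=O)[C:4]#[N+:3][S-:7].CCC[C:8]#[N:9]>>CCC[c:8]1[s:7][n:3][c:4](C(C)=O)[n:9]1`. What sits on the reacting atoms? On the left, C4 carries an acetyl group and is triple-bonded to N3. N3 bears the positive charge and is bonded to S7, which bears the negative charge. In the second molecule, C8 carries a propyl group and is triple-bonded to N9. Now look at the right-hand side. Which new connections do you find there? Two bonds form, C4-N9 and S7-C8. The acetyl group stays on C4 and the propyl group stays on C8. S7, N3, C4, N9 and C8 make up a five-membered ring in the product.

As drawn, from left to right, this step is a 1,3-dipolar cycloaddition of a nitrile sulfide to a nitrile.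

The structures stop there, and they leave you with open questions. How high is the barrier over the two separated molecules? What is the reaction energy? And how far do these numbers differ from one level of theory to another? Before you answer, note where the structures come from: the saddle point and the minima on both sides were optimised at B3LYP-D3(BJ)/def2-SVP, and every other level here is a single point on those geometries.

One convention for what comes next: barriers are counted from the separated molecules; unless something else is named they are given in electronic energy, in the gas phase, at B3LYP-D3(BJ)/def2-SVP. Start at the geometry's own level, where the calculation finds a barrier in electronic energy above the separated molecules at B3LYP-D3(BJ)/def2-SVP in the gas phase that comes to 2.6 kcal/mol. And the step as a whole? For that you have a -51.9 kcal/mol reaction energy in electronic energy between the separate, relaxed molecules of the two sides at B3LYP-D3(BJ)/def2-SVP in the gas phase.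

Now change the basis set alone, which brings you to B3LYP-D3(BJ)/6-31G(d). What do you get for the barrier? Here the calculation arrives at a barrier in electronic energy above the separated molecules at B3LYP-D3(BJ)/6-31G(d)//B3LYP-D3(BJ)/def2-SVP in the gas phase that comes to 3.2 kcal/mol. The reaction energy beside it is a -51.1 kcal/mol reaction energy in electronic energy between the separate, relaxed molecules of the two sides at B3LYP-D3(BJ)/6-31G(d)//B3LYP-D3(BJ)/def2-SVP in the gas phase. What is the shift? Going from B3LYP-D3(BJ)/def2-SVP to B3LYP-D3(BJ)/6-31G(d)//B3LYP-D3(BJ)/def2-SVP, in electronic energy in the gas phase, moves the barrier, counted from the separated molecules, by 0.6 kcal/mol, which counts as about the same.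

Now change the functional and the basis set, which brings you to PBE0-D3(BJ)/def2-TZVP. What stands there for the barrier? You find a barrier in electronic energy above the separated molecules at PBE0-D3(BJ)/def2-TZVP//B3LYP-D3(BJ)/def2-SVP in the gas phase that comes to 4.4 kcal/mol. For the step as a whole, you find a -60.9 kcal/mol reaction energy in electronic energy between the separate, relaxed molecules of the two sides at PBE0-D3(BJ)/def2-TZVP//B3LYP-D3(BJ)/def2-SVP in the gas phase. And the shift this time? Going from B3LYP-D3(BJ)/def2-SVP to PBE0-D3(BJ)/def2-TZVP//B3LYP-D3(BJ)/def2-SVP, in electronic energy in the gas phase, raises the barrier, counted from the separated molecules, by 1.8 kcal/mol.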